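`C[Si](C)(C)[CH:4]=[N+:7]=[N-:1].FC(F)(F)[C:9]#[CH:8]`

The ring in which the bonds change is a ring of five atoms at the transition state: C4, N7, N1, C9 and C8. Two molecules supply these atoms, in this reaction: `C[Si](C)(C)[CH:4]=[N+:7]=[N-:1].FC(F)(F)[C:9]#[CH:8]>>C[Si](C)(C)[C@@H:4]1[N:7]=[N:1][C:9](C(F)(F)F)=[CH:8]1`.

What does each partner bring? The diazo compound `C[Si](C)(C)[CH:4]=[N+:7]=[N-:1]` brings a chain of three atoms: C4, which carries the trimethylsilyl group and one hydrogen, then N7, then the terminal N1. As drawn, N7 bears a formal positive charge and N1 a formal negative one. The alkyne `[CH:8]#[C:9]C(F)(F)F` brings two atoms joined by a triple bond: C9, which carries the trifluoromethyl group, and C8, the terminal carbon with its hydrogen.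

Which end meets which? The drawn product settles that: C4 is joined to C8 and N1 is joined to C9, so the chain of three and the pair of two close into one ring. Two bonds form, C4-C8 and N1-C9. The product `C[Si](C)(C)[C@H]1C=C(C(F)(F)F)N=N1` has a ring of five atoms, three carbons and two nitrogens.

What becomes of the bonds already present? C4-N7 drops to a single bond. C8-C9 drops to a double bond, and C8 keeps its hydrogen. N7-N1 is drawn as a double bond on both sides of the arrow. No formal charge remains in the product. C4 has four different neighbours there: silicon, hydrogen, N7 and C8. It is a stereocentre.

How high is the barrier on the way to this ring?

Energies are electronic, at B3LYP-D3(BJ)/def2-SVP; the barrier is counted from the complex of the two partners; each number in a solvent rests on single points at the gas-phase geometries and is set against the gas phase; 0.5 kcal/mol or less counts as about the same. The calculation finds a barrier of 13.6 kcal/mol in the gas phase.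

In the conductor-like model acetonitrile lowers the barrier by 1.0 kcal/mol and toluene lowers it by 0.5 kcal/mol: the second counts as about the same as in the gas phase. In SMD acetonitrile lowers the barrier by 1.4 kcal/mol and toluene lowers it by 0.8 kcal/mol. For each solvent the two continuum models, the conductor-like one and SMD, give barriers within 0.5 kcal/mol of each other.

By charge is meant the IAO charge. The labelled atoms are C4, N7 and N1 of the diazo unit with C8 and C9 of the alkyne: C4-C8 and N1-C9 form, C4-N7 drops to a single bond and C8-C9 drops to a double bond. At the transition state the labelled atoms bear 0.17 e less charge, signs aside, than at the reactant end of the path. Take 100 steps computed alike whose labelled atoms bear over 0.10 e less charge, signs aside, at the transition state: acetonitrile in the conductor-like model lowers the barrier in 31 of them, leaves it about the same in 35 and raises it in 34; this step is among the 31 with the lower barrier; in SMD acetonitrile lowers this step's barrier.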